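As drawn, the two azides differ in one place. In `COC[N:9]=[N+:5]=[N-:4]` N9 carries the methoxymethyl group, bound through a saturated carbon that also bears the methoxy oxygen. In `Fc1ccc([N:9]=[N+:5]=[N-:4])cc1` that atom carries the 4-fluorophenyl group, bound directly to a ring carbon with fluorine at the para position. The partner in both is `CCO[C:3](C)=[CH2:7]`, where C3 bears the ethoxy and methyl groups and C7 is a bare methylene end. The step for the methoxymethyl member is `COC[N:9]=[N+:5]=[N-:4].CCO[C:3](C)=[CH2:7]>>CCO[C@@:3]1(C)[N:4]=[N:5][N:9](COC)[CH2:7]1`. N9-C7 forms and N4-C3 forms, and the ring closed in this way holds five atoms: C3, N4, N5, N9 and C7. C7-C3 drops to a single bond, and so does N9-N5. The changed group stands directly on an atom that gains a bond.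

The forecaster reasoned that the barrier would depend mainly on how low the accepting orbital of the azide lay. It expected the aromatic ring to spread that orbital and lower it in the 4-fluorophenyl member. The para fluorine was expected to help a little in the same direction. The forecaster assumed that the methoxymethyl member would have no such conjugation, and it reasoned that its accepting orbital would stay higher than in the aryl case. The forecaster concluded that the 4-fluorophenyl member would have the lower barrier, and it guessed a size for the gap as well.

What follows is electronic energy at ωB97M-V/def2-TZVP on geometries from B3LYP-D3(BJ)/def2-SVP in the gas phase, with each barrier counted from the separated molecules, wherever nothing else is named. The blind forecast that the 4-fluorophenyl member would have the lower barrier holds: the barrier in electronic energy above the separated molecules at ωB97M-V/def2-TZVP//B3LYP-D3(BJ)/def2-SVP in the gas phase for the 4-fluorophenyl member, 24.8 kcal/mol, is lower than that for the methoxymethyl member, 27.8 kcal/mol. On the size of the difference, the blind forecast of 2.5 kcal/mol for the gap by which the 4-fluorophenyl member would lie below the other, both barriers taken in electronic energy above the separated molecules at ωB97M-V/def2-TZVP//B3LYP-D3(BJ)/def2-SVP in the gas phase, came out 0.5 kcal/mol too small, which counts as a hit. Set out from one member to the other, the barrier in electronic energy above the separated molecules at ωB97M-V/def2-TZVP//B3LYP-D3(BJ)/def2-SVP in the gas phase of the methoxymethyl member lies 3.0 kcal/mol above that of the 4-fluorophenyl member.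

The changed group stands on N9, and the question at the transition state begins at that atom. By bond order is meant the Wiberg bond order in the IAO basis, by charge the IAO charge, at B3LYP-D3(BJ)/def2-SVP. On N9 itself, the charge on N9 at the transition state of the methoxymethyl member, -0.22 e, is more negative than that at the transition state of the 4-fluorophenyl member, -0.18 e. The two forming bonds, N9-C7 and N4-C3, come next. The two members are about the same in the mean share of their change in bond order that the two forming bonds have made, the charge on N4, the charge on C7, the charge on C3 and the synchronicity, all at the transition state. On the place of the saddle point along the path, the transition state is early in both members.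

The step ends in `CCO[C@:3]1(C)[CH2:7][N:9](COC)[N:5]=[N:4]1` and `CCO[C@@:3]1(C)[CH2:7][N:9](c2ccc(F)cc2)[N:5]=[N:4]1`, each with its group still on N9. For these ring products, the reaction energy in electronic energy between the separate, relaxed molecules of the two sides at ωB97M-V/def2-TZVP//B3LYP-D3(BJ)/def2-SVP in the gas phase for the 4-fluorophenyl member, -28.5 kcal/mol, is higher than that for the methoxymethyl member, -30.2 kcal/mol. A final pair of barriers closes the comparison: the barrier in electronic energy above the separated molecules at B3LYP-D3(BJ)/def2-SVP in the gas phase for the 4-fluorophenyl member, 18.6 kcal/mol, and that for the methoxymethyl member, 19.5 kcal/mol, are about the same.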